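On seeing `C=[C:2](C)[CH2:9][CH2:7][CH:1]=O` drawn beside `C=C` and `C=[C:2](C)[CH:1]=O`, the forecaster thought of a rearrangement of sigma bonds around a small ring in which no hydrogen moves. The forecaster reasoned that a four-centre array of this kind is disfavoured by orbital symmetry, so that the barrier should be very high. It reasoned that the carbonyl group on C1 and the substituted alkene at C2 would stabilise whatever character develops on those two atoms at the transition state. The forecaster argued that this help would be limited, since the two methylene carbons were thought to offer no such stabilisation. The forecaster judged the exchange of two sigma bonds for one sigma bond and one pi bond to be costly, and it reasoned that the cost would push the transition state toward the product side. The forecaster assumed that bond making and bond breaking would be balanced in the four-centre array. The forming bond was expected to be partly made at the transition state, and the breaking bond to the aldehyde carbon was expected to be stretched somewhat beyond it. Weighing these points, the forecaster concluded that the transition state would be central.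

What the drawn structures themselves show is quickly said. In the labelled reaction `C=[C:2](C)[CH2:9][CH2:7][CH:1]=O>>[CH2:7]=[CH2:9].C=[C:2](C)[CH:1]=O`, C2-C1 forms, C9-C2 breaks and C7-C1 breaks. The two methylene carbons C9 and C7 make up the product `[CH2:7]=[CH2:9]`, and C9-C7 rises to a double bond. At the transition state the reacting atoms C1, C2, C9 and C7 make up a ring of four atoms.

The RGD1 data set reports no path followed from this saddle point at a DFT level; it assigned the saddle point to this reaction with a trained classifier. The saddle point and the energies are the set's: electronic energies at B3LYP-D3/TZVP in the gas phase, each side as the set optimised it, each molecule on its own. Ours, at B3LYP-D3(BJ)/def2-SVP on the set's geometries, are the bond orders (Wiberg, IAO basis) and the IAO charges.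

The geometry of the four-membered ring comes before the energies. For the forming bond the optimised saddle point has a C2-C1 distance of 1.69 Å at the transition state, and the forecast of 2.05 Å for C2-C1 came out 0.36 Å too long. The bond between the aldehyde carbon and its methylene neighbour shows a C7-C1 distance of 1.71 Å. On this second distance, the forecast of 2.15 Å for C7-C1 came out 0.44 Å too long. The other breaking bond can be set against it directly: C7-C1 at the transition state, 1.71 Å, is shorter than C9-C2, 1.97 Å.

The bond orders describe the same picture in a different measure. Between the methylene carbons the analysis finds a bond order of 1.17 for C9-C7 at the transition state. Expressed as shares of the change between reactant and product, C2-C1 has made 68% of its change in bond order, C9-C2 has made 56% of its change in bond order, and C7-C1 has made 30% of its change in bond order. By these shares bond making runs ahead of bond breaking, whereas the forecaster had assumed that the two would be balanced. Of the two bonds at the aldehyde carbon, C2-C1 is further along than C7-C1 at the transition state. Over the whole set, the three forming and breaking bonds have made 52% of their change in bond order on average at the transition state, with a synchronicity of 0.79 at the transition state. Concerning where the saddle point stands between the two sides, the blind forecast that the transition state would be central holds: the saddle point is central.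

The energies remain. For the fragmentation as written the calculation gives a reaction energy of 20.0 kcal/mol. The back reaction has a reverse barrier above the separate products that comes to 64.2 kcal/mol. In the forward direction the saddle point corresponds to an 84.2 kcal/mol barrier above the reactant; the blind forecast of 70.0 kcal/mol for the barrier came out 14.2 kcal/mol too low.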